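`C/[CH:6]=[CH:9]/[N:2]=[C:1](/N)O`

The bonds to be made and broken lie among C1, N2, C9 and C6 of `C/[CH:6]=[CH:9]/[N:2]=[C:1](/N)O>>C[CH:6]1[C:1](N)(O)[N:2]=[CH:9]1`. The bonds that change in this step: a carbon-carbon bond forms, a carbon-nitrogen single bond becomes a double bond, a carbon-carbon double bond becomes a single bond and a carbon-nitrogen double bond becomes a single bond; the members of its class, steps that start from one molecule, drawn from a public data set and recomputed here, share this pattern. Of a structure only the changing bonds, and which of them have an atom in common, decide on membership; 10 non-hydrogen atoms is the largest member's size.

What is the reactant? It is an open chain with no ring. A methyl group sits on C6, and C6 also carries one hydrogen and a double bond to C9. C9 carries one hydrogen and a single bond to N2. N2 bears no hydrogen and has a double bond to C1. C1 carries an amino group and a hydroxyl group.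

Which atoms meet? The four reacting atoms run in the order C1, N2, C9, C6, and the two ends of this stretch are the ones that join. C1-C6 forms between them. C9-C6 drops to a single bond, C9-N2 rises to a double bond, and C1-N2 drops to a single bond.

What is new in the product? The product is an isomer of the reactant, a four-membered ring of C1, N2, C9 and C6 whose one double bond lies between C9 and N2. C1 now bears four single bonds, to the amino group, the hydroxyl group, N2 and C6. C6 bears the methyl group, one hydrogen, C1 and C9.

Barriers from the minimum at the reactant end of the path, in electronic energy, in the gas phase, on geometries optimised at B3LYP-D3(BJ)/def2-SVP. This step's barrier is 52.1 kcal/mol at M06-2X/def2-TZVP and 50.0 kcal/mol at ωB97M-V/def2-TZVP: it moves by -2.1 kcal/mol. In its class, 289 steps computed alike, the same change comes to -2.1 kcal/mol in the median and to between -2.8 kcal/mol and -1.5 kcal/mol in eight of ten: this step lies inside that span. The barrier at M06-2X/def2-TZVP with the class's median added came within 0.7 kcal/mol of the barrier at ωB97M-V/def2-TZVP in eight of ten or more of these steps: allow for as much on a next step of the class. Taken as it is, this step's barrier at M06-2X/def2-TZVP misses the one at ωB97M-V/def2-TZVP by 2.1 kcal/mol; adding the median gives 50.0 kcal/mol and leaves 0.0 kcal/mol: within the allowance. This step belongs to the 289 steps counted.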